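Which bonds have to be made and which broken in `FC(F)(F)[C:8]#[N+:6][O-:7].C/[CH:5]=[N:9]/C>>C[C@@H:5]1[O:7][N:6]=[C:8](C(F)(F)F)[N:9]1C`?

The step drawn here, read from left to right, is a 1,3-dipolar cycloaddition of a nitrile oxide to an imine.

Two bonds form, C8-N9 and O7-C5, and each joins an atom of one molecule to an atom of the other. No drawn bond breaks outright: the bonds already present stay between the same atoms.

What does the nitrile oxide `[O-:7][N+:6]#[C:8]C(F)(F)F` bring to this? It brings the chain O7, N6, C8. C8 carries the trifluoromethyl group and a triple bond to N6. N6 bears the formal positive charge. O7 bears the formal negative charge and has a single bond to N6 as its one bond. The two ends of the chain are O7 and C8.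

What does the imine `C/[CH:5]=[N:9]/C` bring? It brings the double bond between C5 and N9. C5 carries a methyl group and a hydrogen, and N9 carries a methyl group. The two methyl groups stand on opposite sides of the double bond as drawn, and this molecule has no formal charges.

Which atom goes to which? The drawn product pairs C8 with N9 and O7 with C5.

What becomes of the bonds already there? C8-N6 drops to a double bond, and N9-C5 drops to a single bond. O7-N6 is drawn as a single bond on both sides of the arrow.

What is new in the product `C[C@@H:5]1[O:7][N:6]=[C:8](C(F)(F)F)[N:9]1C`? It has a five-membered ring of C5, O7, N6, C8 and N9, and the formal charges are gone. C5 now bears O7, N9, its methyl group and its hydrogen, and it is drawn as a stereocentre of one configuration. N9 bears C5, C8 and its methyl group. C8 bears N9, the trifluoromethyl group and the double bond to N6.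

Both barriers count from the separated molecules, at B3LYP-D3(BJ)/def2-SVP, with geometries and harmonic frequencies of that level, as ideal gases at 298.15 K and 1 atm each; in this class two molecules meet at the saddle point.

Added here are the changes in zero-point energy and thermal enthalpy and the entropy term, which is minus the temperature times the change in entropy.

This reaction's barrier: 2.1 kcal/mol in electronic energy, 15.7 kcal/mol in free energy; the correction is +13.6 kcal/mol.

Two molecules become one unit at the saddle point, so free motion turns into vibration: the entropy term alone comes to +13.2 kcal/mol.

57 reactions counted for the class: a median correction of +13.4 kcal/mol, four in five between +11.7 kcal/mol and +14.5 kcal/mol; here it lies inside that range.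

Adding 13.4 kcal/mol to the electronic barrier of each of these reactions gave the one in free energy to within 1.7 kcal/mol in at least four cases in five: the margin to keep.

This reaction's own sum, 15.5 kcal/mol, misses the computed 15.7 kcal/mol by 0.2 kcal/mol: inside the margin.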